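`CC(C)[N:1]=[N+:4]=[N-:3].C=CC(=O)[CH:2]=[CH2:8]`

Notes to self. Five atoms make up the ring in which the bonds change: N1, N4, N3, C8 and C2. The reaction as drawn is `CC(C)[N:1]=[N+:4]=[N-:3].C=CC(=O)[CH:2]=[CH2:8]>>C=CC(=O)[C@@H:2]1[N:1](C(C)C)[N:4]=[N:3][CH2:8]1`.

The step drawn here, read from left to right, is a 1,3-dipolar cycloaddition of an azide to an alkene.

Reading the left side first: N1 carries the isopropyl group and is double-bonded to N4, the central nitrogen with the formal positive charge. N3 is the terminal nitrogen with the formal negative charge. In the other molecule, C2 is the alkene carbon attached to the carbonyl carbon, and C8 is its methylene end. That ketone carries two vinyl groups, alike as drawn. The labels mark the one that reacts, and the other passes into the product untouched.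

Now the right side: N1-C2 forms and N3-C8 forms, so the ring closes. N1-N4 drops to a single bond, and C2-C8 drops to a single bond. The drawn product has a double bond between N3 and N4. N1 keeps the isopropyl group. C2 keeps the carbonyl group and one hydrogen, and it is a stereocentre in the product.

In the calculation, the transition state has the non-reacting carbonyl group on C2 s-trans: its oxygen lies on the side of its bond to C2 away from the double bond C2-C8.

The drawing leaves the energies open, so on to the calculation. Two conventions for everything below. Here the level is B3LYP-D3(BJ)/def2-SVP in the gas phase, energies are told in electronic energy and a barrier is measured from the complex of the two partners, save where something else is named. The bond orders are of Wiberg's kind, in the IAO basis.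

Along the path, the atoms to watch are N1 with C2 and N3 with C8. Once 26% of the stretch of the path in which the bonds change lies behind, the electronic energy at B3LYP-D3(BJ)/def2-SVP in the gas phase has come to 13.5 kcal/mol above the complex of the two partners; N1-C2 measures 2.34 Å (bond order 0.13), N3-C8 measures 2.34 Å (0.17).

Where does the transition state lie? The transition state comes at 48% of the stretch of the path in which the bonds change.

How high does it stand? The calculation puts it at a 17.3 kcal/mol barrier in electronic energy above the complex of the two partners at B3LYP-D3(BJ)/def2-SVP in the gas phase. Beside that stands a 21.8 kcal/mol barrier in electronic energy above the complex of the two partners at ωB97M-V/def2-TZVP//B3LYP-D3(BJ)/def2-SVP in the gas phase.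

Is it early or late? Early or late is judged here by the bond orders: on average the two forming bonds have come 37% of their way at the transition state (early under 40%, late over 60%), which makes it early; the place on the way, in per cent of the stretch, is a second measure.

The path has a single stage.

Back to N1 with C2 and N3 with C8 once more. Once 97% of the stretch of the path in which the bonds change lies behind, the electronic energy at B3LYP-D3(BJ)/def2-SVP in the gas phase has come to 9.1 kcal/mol below the complex of the two partners; N1-C2 measures 1.62 Å (bond order 0.86), N3-C8 measures 1.52 Å (0.96).

At 97% of that stretch the path is not yet at its end: the energy there lies 10.2 kcal/mol above the minimum at the product end of the path. The step comes out with a reaction energy of -19.3 kcal/mol in electronic energy between the minima at the two ends of the path at B3LYP-D3(BJ)/def2-SVP in the gas phase.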